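`C[C:2](/[CH:3]=[C:5](/C=O)[CH:9]=[CH2:4])=[C:7]=O`

Let us start with what the drawing gives us. C7 is the ketene carbon, still carrying its oxygen, and its neighbour C2 bears a methyl group. At the other end of the chain stands C4, a methylene end bonded to C9. The formyl group stands on C5, the atom between C3 and C9. Here is the step: `C[C:2](/[CH:3]=[C:5](/C=O)[CH:9]=[CH2:4])=[C:7]=O>>C[C:2]1=[CH:3][C:5](C=O)=[CH:9][CH2:4][C:7]1=O`. The step drawn here, read from left to right, is a six-electron ring closure of a dienylketene to a cyclohexa-2,4-dienone.

Reading across the arrow, C7-C4 forms. C2-C3 rises to a double bond, and C5-C9 rises to a double bond. C7-C2 drops to a single bond, C3-C5 drops to a single bond, and C9-C4 drops to a single bond. The product carries a six-membered ring.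

How high is the saddle point on the way there? And how many different numbers can that one saddle point carry? For this discussion, energies are given in electronic energy at ωB97M-V/def2-TZVP//B3LYP-D3(BJ)/def2-SVP in the gas phase, unless something else is named, and a barrier is counted from the minimum at the reactant end of the path. Our starting number from the calculation is an 8.1 kcal/mol barrier in electronic energy above the minimum at the reactant end of the path at ωB97M-V/def2-TZVP//B3LYP-D3(BJ)/def2-SVP in the gas phase.

Now we go through the kinds of energy, one at a time. With zero-point energy included, we write down a 7.8 kcal/mol barrier in electronic energy with zero-point energy above the minimum at the reactant end of the path at ωB97M-V/def2-TZVP//B3LYP-D3(BJ)/def2-SVP in the gas phase. On the optimisation's own level, going from electronic energy to electronic energy with zero-point energy at B3LYP-D3(BJ)/def2-SVP in the gas phase moves the barrier, counted from the minimum at the reactant end of the path, by 0.3 kcal/mol, which counts as about the same.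

The enthalpy of activation is the enthalpy difference between the saddle point and the reactant, with the thermal terms and the pressure-volume term included alongside the zero-point energy. Here the calculation has a 7.1 kcal/mol barrier in enthalpy above the minimum at the reactant end of the path at ωB97M-V/def2-TZVP//B3LYP-D3(BJ)/def2-SVP in the gas phase. Likewise, going from electronic energy to enthalpy at B3LYP-D3(BJ)/def2-SVP in the gas phase moves the barrier, counted from the minimum at the reactant end of the path, by 1.0 kcal/mol, which counts as about the same.

Free energy comes next, and we note an 8.7 kcal/mol barrier in free energy (harmonic, 1 atm) above the minimum at the reactant end of the path at ωB97M-V/def2-TZVP//B3LYP-D3(BJ)/def2-SVP in the gas phase. Going from electronic energy to free energy (harmonic, 1 atm) at B3LYP-D3(BJ)/def2-SVP in the gas phase moves the barrier, counted from the minimum at the reactant end of the path, by 0.6 kcal/mol, which counts as about the same. Treating the low modes after Grimme, we arrive at an 8.5 kcal/mol barrier in free energy (low modes after Grimme, 1 atm) above the minimum at the reactant end of the path at ωB97M-V/def2-TZVP//B3LYP-D3(BJ)/def2-SVP in the gas phase. For the standard state, we put up an 8.7 kcal/mol barrier in free energy (harmonic, 1 M) above the minimum at the reactant end of the path at ωB97M-V/def2-TZVP//B3LYP-D3(BJ)/def2-SVP in the gas phase, and beside it an 8.5 kcal/mol barrier in free energy (low modes after Grimme, 1 M) above the minimum at the reactant end of the path at ωB97M-V/def2-TZVP//B3LYP-D3(BJ)/def2-SVP in the gas phase.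

Now we keep the structures and change the level of theory. Side by side, the barrier in electronic energy above the minimum at the reactant end of the path in the gas phase, always with the saddle point and the minima on both sides as optimised at B3LYP-D3(BJ)/def2-SVP, comes to 5.2 kcal/mol at B3LYP-D3(BJ)/def2-SVP, 8.3 kcal/mol at M06-2X/6-311+G(d,p), 7.8 kcal/mol at ωB97X-D/def2-SVP and 8.1 kcal/mol at ωB97M-V/def2-TZVP. Taking the shifts one at a time, in electronic energy in the gas phase, the change from B3LYP-D3(BJ)/def2-SVP to M06-2X/6-311+G(d,p)//B3LYP-D3(BJ)/def2-SVP raises the barrier, counted from the minimum at the reactant end of the path, by 3.1 kcal/mol. Likewise, in electronic energy in the gas phase, the change from B3LYP-D3(BJ)/def2-SVP to ωB97X-D/def2-SVP//B3LYP-D3(BJ)/def2-SVP raises the barrier, counted from the minimum at the reactant end of the path, by 2.6 kcal/mol.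

Where does the step lead? It ends at `CC1=CC(C=O)=CCC1=O`.

The step has a -34.2 kcal/mol reaction energy in electronic energy between the minima at the two ends of the path at ωB97M-V/def2-TZVP//B3LYP-D3(BJ)/def2-SVP in the gas phase. It also shows a -33.1 kcal/mol reaction energy in electronic energy between the minima at the two ends of the path at B3LYP-D3(BJ)/def2-SVP in the gas phase.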